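At the reactant end two molecules lie side by side with every bond still as drawn: `[CH2:3]=[N+:8]=[N-:4]` and `COC(=O)[C:2](CO)=[CH2:6]`. In the molecule with the two nitrogen atoms a methylene carbon, C3, is joined to the central nitrogen N8, which bears the formal positive charge, and N8 is joined to the terminal nitrogen N4, which bears the formal negative charge. In the other molecule, C2 is doubly bonded to the methylene carbon C6, and C2 also holds the methyl ester group and the hydroxymethyl group.

What has to happen is read off the product, `COC(=O)[C@@:2]1(CO)[CH2:3][N:8]=[N:4][CH2:6]1`. It holds a ring of five atoms made of C2, C3, N8, N4 and C6. The new bond C3-C2 forms at one end of the three-atom unit. The new bond N4-C6 forms at the other end. The bond C2-C6 drops to a single bond, and so does C3-N8. At the transition state the reacting atoms form a ring of five atoms, with the ester carbonyl group s-trans to the reacting double bond C2-C6.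

Three questions are open. Where do the atoms stand at the start of the stretch in which the bonds change? How high is the barrier, and where on that stretch does the transition state lie? Do the two new bonds change together or one after the other?

Two conventions come before any number. For the bonds, by bond order is meant the Wiberg bond order in the IAO basis, by charge the IAO charge. For the energies, energies are given in electronic energy at B3LYP-D3(BJ)/def2-SVP in the gas phase, unless something else is named, and a barrier is counted from the complex of the two partners.

The place to look at the start is the pair of gaps that must close, from C3 to C2 and from N4 to C6. In the calculation, 2% into the stretch of the path in which the bonds change, the electronic energy at B3LYP-D3(BJ)/def2-SVP in the gas phase stands at 5.3 kcal/mol above the complex of the two partners; C3-C2 is 2.75 Å long (bond order 0.05), N4-C6 is 2.60 Å long (0.07).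

Next comes the top of the path. How high is it? The computed profile has a 14.7 kcal/mol barrier in electronic energy above the complex of the two partners at B3LYP-D3(BJ)/def2-SVP in the gas phase. On the same geometries the second method gives a 15.9 kcal/mol barrier in electronic energy above the complex of the two partners at ωB97M-V/def2-TZVP//B3LYP-D3(BJ)/def2-SVP in the gas phase.

Where on the stretch is that top? As located on the path, the transition state lies at 44% of the stretch of the path in which the bonds change.

Beyond the top, the same two gaps are again the thing to watch, each with its bond order beside its length. According to the computed path, 51% into the stretch of the path in which the bonds change, the electronic energy at B3LYP-D3(BJ)/def2-SVP in the gas phase stands at 14.1 kcal/mol above the complex of the two partners; C3-C2 is 2.18 Å long (bond order 0.40), N4-C6 is 2.11 Å long (0.45).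

That leaves the question of sequence for the two new bonds. Followed over the whole stretch, along the path N4-C6 and C3-C2 change together.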